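Study notes, nitrile ylide plus allyl cyanide. Start with the drawings. The dipole is `c1ccc([C:5]#[N+:3][CH2-:7])cc1`: C5 carries the phenyl ring and is bonded to N3, which holds the formal plus charge, and C7 is a bare methylene end on the other side of N3 with the formal minus charge. The alkene is `N#CC[CH:9]=[CH2:2]`: C9 carries the cyanomethyl group and one hydrogen, and C2 is a terminal methylene joined to C9 by the double bond. Each molecule has a substituted carbon end and an unsubstituted one: C5 and C9 carry groups, C7 and C2 carry only hydrogens. That leaves two ways to pair the ends.

The pairing called substituted carbon at substituted carbon is drawn as `c1ccc([C:5]#[N+:3][CH2-:7])cc1.N#CC[CH:9]=[CH2:2]>>N#CC[C@@H:9]1[C:5](c2ccccc2)=[N:3][CH2:7][CH2:2]1`. Here C5-C9 forms and C7-C2 forms, and C9-C2 drops to a single bond. The pairing called substituted carbon at unsubstituted carbon is drawn as `c1ccc([C:5]#[N+:3][CH2-:7])cc1.N#CC[CH:9]=[CH2:2]>>N#CC[C@H:9]1[CH2:7][N:3]=[C:5](c2ccccc2)[CH2:2]1`. There C5-C2 forms and C7-C9 forms, and C2-C9 drops to a single bond. Either way the product holds a five-membered ring with a carbon-nitrogen double bond. In the first product the cyanomethyl-bearing ring carbon is bonded straight to the phenyl-bearing ring carbon; in the second a ring methylene stands between them.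

The forecaster reasoned that the cyanomethyl group would polarize the alkene only weakly. It reasoned that the choice would rest mostly on the dipole and on the substituents. The forecaster judged that C5 would be the more nucleophilic end of the dipole. It thought that the acceptor orbital of the alkene would be larger at the unsubstituted C2. The forecaster thought that C5 meeting C9 would put the two substituted ends side by side, and that this pairing would work against the slight polarization of the alkene. The forecaster expected that the substituted carbon at unsubstituted carbon path would have the lower barrier by a clear gap.

Here the level is ωB97M-V/def2-TZVP//B3LYP-D3(BJ)/def2-SVP in the gas phase, energies are told in electronic energy and a barrier is measured from the separated molecules, save where something else is named. For the order of the two paths, the blind forecast that the substituted carbon at unsubstituted carbon path would have the lower barrier does not hold: the barrier in electronic energy above the separated molecules at ωB97M-V/def2-TZVP//B3LYP-D3(BJ)/def2-SVP in the gas phase on the substituted carbon at substituted carbon path, 3.3 kcal/mol, is lower than that on the substituted carbon at unsubstituted carbon path, 5.2 kcal/mol. The blind forecast of 3.0 kcal/mol for the gap by which the substituted carbon at unsubstituted carbon path would lie below the other, both barriers taken in electronic energy above the separated molecules at ωB97M-V/def2-TZVP//B3LYP-D3(BJ)/def2-SVP in the gas phase, came out 4.9 kcal/mol too large.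

Next, the saddle points themselves, one path at a time. Bond orders are Wiberg bond orders in the IAO basis and charges are IAO charges, at B3LYP-D3(BJ)/def2-SVP. The optimised structure of the first pairing has C5-C9 at 2.41 Å and C7-C2 at 2.48 Å at the transition state of the substituted carbon at substituted carbon path. C7-C2 and C5-C9 are about equally far along at the transition state of the substituted carbon at substituted carbon path. The second pairing has C5-C2 at 2.31 Å and C7-C9 at 2.57 Å at the transition state of the substituted carbon at unsubstituted carbon path. Its two new bonds get the same question, how far each has come: at the transition state of the substituted carbon at unsubstituted carbon path, C5-C2 and C7-C9 are about equally far along. As for where the saddle point sits along each path, the transition state is early in both paths.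

Now the gap itself, as the calculation has it: the barrier in electronic energy above the separated molecules at ωB97M-V/def2-TZVP//B3LYP-D3(BJ)/def2-SVP in the gas phase of the substituted carbon at unsubstituted carbon path lies 1.9 kcal/mol above that of the substituted carbon at substituted carbon path. The substituted carbon at substituted carbon path is favoured over the substituted carbon at unsubstituted carbon path, of the paths computed. A second look at the same pair: the barrier in electronic energy above the separated molecules at B3LYP-D3(BJ)/def2-SVP in the gas phase on the substituted carbon at unsubstituted carbon path, 1.6 kcal/mol, is higher than that on the substituted carbon at substituted carbon path, 0.2 kcal/mol. Turning from the saddle points to the two products, the reaction energy in electronic energy between the separate, relaxed molecules of the two sides at ωB97M-V/def2-TZVP//B3LYP-D3(BJ)/def2-SVP in the gas phase on the substituted carbon at unsubstituted carbon path, -79.7 kcal/mol, is lower than that on the substituted carbon at substituted carbon path, -78.5 kcal/mol.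

Back at the saddle points, the reacting carbons carry charges worth setting side by side. For the methylene end of the dipole, the charge on C7 at the transition state of the substituted carbon at unsubstituted carbon path, -0.27 e, is more negative than that at the transition state of the substituted carbon at substituted carbon path, -0.23 e. For the phenyl-bearing carbon, the charge on C5 at the transition state of the substituted carbon at unsubstituted carbon path, 0.10 e, is more positive than that at the transition state of the substituted carbon at substituted carbon path, 0.03 e. Does the charge on C5 go along with the barrier here? In this pair the lower barrier in electronic energy above the separated molecules at ωB97M-V/def2-TZVP//B3LYP-D3(BJ)/def2-SVP in the gas phase goes with the less positive charge on C5 at the transition state.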